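The forecaster thought of a shift of a carbon group on seeing `C[C:6]([O:9][C:5](C)(C)[CH2:4]O)=[CH2:3]>>C/[C:6](=[O+:9]/[C-:5](C)C)[CH2:3][CH2:4]O`: the hydroxymethyl carbon C4 would leave the quaternary carbon C5 and attach to the terminal alkene carbon C3, while the double bond of the enol ether would slide onto the carbon-oxygen bond.

Notes to self, reading the drawing before anything else. On the left, O9 links C5 and C6. C6 carries a methyl group and the double bond to C3. C5 carries two methyl groups and the hydroxymethyl group through C4. On the right, C4-C3 forms and C5-C4 breaks, and C6-C3 drops to a single bond. C6 now bears a chain of two methylene carbons that ends in the hydroxyl. O9 is doubly bonded to C6 and has a formal positive charge. C5 has a formal negative charge and keeps its two methyl groups and O9.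

That right-hand structure is where the forecast starts. The forecaster reasoned that a species of this kind would sit high above a neutral enol ether. It argued that the carbanion on C5 would have no stabilizing group. It also argued that the positive charge would have only one oxygen to spread over. It thought the two methyl groups on C5 would even destabilize the negative charge. The forecaster assumed that the hydroxyl on C4 would ride along as a spectator and offer no real help. The forecaster concluded that the step would be strongly uphill.

From there the forecast goes to the geometry. Because the product would be so strongly uphill, the transition state should resemble it closely. The forecaster expected a decidedly late transition state. The breaking C5-C4 bond should be stretched past a normal single bond, and the forming C4-C3 bond should be only moderately longer than a full single bond. The forecaster pictured the migrating carbon passing between two carbons with charges separating on the way. The forecaster reasoned that the barrier should equal the overall climb of the step plus an increment.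

Now the computed path. In the calculation, the path has a single stage. Its saddle point carries a single imaginary frequency of 542i cm-1. The motion in that mode divides like this: C4-C3 makes up 67% of the stretching of the two forming and breaking bonds in the imaginary mode, while C5-C4 makes up 33% of the stretching of the two forming and breaking bonds in the imaginary mode.

Next, the two bonds one at a time, the breaking one to begin with. The starting structure has a C5-C4 distance of 1.54 Å at the reactant end of the path. The optimised saddle point has a C5-C4 distance of 2.39 Å at the transition state. The forecast of 2.30 Å for C5-C4 was 0.09 Å too short, which counts as a hit.

The new bond gets the same treatment, with its finished length as the reference: the path ends at a C4-C3 distance of 1.54 Å at the product end of the path. The saddle point has a C4-C3 distance of 2.09 Å at the transition state. The forecast of 2.05 Å for C4-C3 was 0.04 Å too short, which counts as a hit.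

Lengths alone leave the electronic side of the step open, and a note on the numbers belongs here: the bond orders are of Wiberg's kind, in the IAO basis and the charges are IAO charges, at B3LYP-D3(BJ)/def2-SVP. The bonds that form and break show a C4-C3 bond order of 0.48 at the transition state and a C5-C4 bond order of 0.36. Two other bonds show a C5-O9 bond order of 1.10 and a C6-C3 bond order of 1.43.

For the charges, each atom gets read beside its own starting value. C5 carries 0.24 e on C5 at the reactant end of the path and 0.13 e on C5 at the transition state. C4 carries -0.04 e on C4 at the reactant end of the path and -0.10 e on C4 at the transition state. C3 carries -0.42 e on C3 at the reactant end of the path and -0.32 e on C3 at the transition state.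

Then the bond orders as progress along the step: C4-C3 has made 49% of its change in bond order, and C5-C4 has made 64% of its change in bond order. On average the two forming and breaking bonds stand at 57% of their change in bond order. As for the position of the saddle point on the path, the blind forecast that the transition state would be late does not hold: the saddle point is central.

The energies come at the end of these notes: barriers are counted from the minimum at the reactant end of the path; unless something else is named they are given in electronic energy, in the gas phase, at ωB97M-V/def2-TZVP//B3LYP-D3(BJ)/def2-SVP. For the whole step the calculation gives a 58.1 kcal/mol reaction energy in electronic energy between the minima at the two ends of the path at ωB97M-V/def2-TZVP//B3LYP-D3(BJ)/def2-SVP in the gas phase. Keeping the structures of the saddle point and of the minima on both sides as B3LYP-D3(BJ)/def2-SVP gave them, the barrier in electronic energy above the minimum at the reactant end of the path in the gas phase is 79.7 kcal/mol at B3LYP-D3(BJ)/def2-SVP, 87.5 kcal/mol at M06-2X/def2-TZVP and 88.3 kcal/mol at ωB97M-V/def2-TZVP. The blind forecast of 68.0 kcal/mol for the barrier in electronic energy above the minimum at the reactant end of the path at ωB97M-V/def2-TZVP//B3LYP-D3(BJ)/def2-SVP in the gas phase was 20.3 kcal/mol too low.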